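How does the azide `CS(=O)(=O)[N:5]=[N+:6]=[N-:3]` add across the alkyne `C[C:9]#[C:4]SC`, and which way round does the ring close?

Both paths start from those same two molecules and end in the same kind of ring, so let us look at what they share. The azide is a chain of three nitrogens. N5 is the substituted nitrogen, and it carries the methanesulfonyl group. N6 stands in the middle of the chain, and N3 is the terminal nitrogen. The alkyne has two carbons to offer: C4 carries the methylthio group and C9 carries the methyl group. On either path, N5 and N3 each take one alkyne carbon, two new bonds form, and a five-membered ring closes with three nitrogens and two carbons. The methylthio, methyl and methanesulfonyl groups stay on the atoms that carry them at the start.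

The fork lies in the pairing alone. On the path named methylthio-bearing carbon at terminal nitrogen, drawn as `CS(=O)(=O)[N:5]=[N+:6]=[N-:3].CS[C:4]#[C:9]C>>CS[c:4]1[n:3][n:6][n:5](S(C)(=O)=O)[c:9]1C`, N5-C9 and N3-C4 form, and the product is `CSc1nnn(S(C)(=O)=O)c1C`. Its ring has the methanesulfonyl group on the nitrogen next to the methyl-bearing carbon. On the path named methylthio-bearing carbon at substituted nitrogen, drawn as `CS(=O)(=O)[N:5]=[N+:6]=[N-:3].CS[C:4]#[C:9]C>>CS[c:4]1[n:5](S(C)(=O)=O)[n:6][n:3][c:9]1C`, N5-C4 and N3-C9 form, and the product is `CSc1c(C)nnn1S(C)(=O)=O`. In that ring the methanesulfonyl and methylthio groups stand on neighbouring ring atoms. I will call these the terminal-nitrogen path and the substituted-nitrogen path.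

Three questions are open. How far have the new bonds come at each transition state? How high is each barrier? How evenly does each path make its two bonds?

One convention for what comes next: by bond order is meant the Wiberg bond order in the IAO basis, at B3LYP-D3(BJ)/def2-SVP. Take the terminal-nitrogen path and stop at its transition state. The optimised structure has 2.27 Å for N5-C9 and 2.19 Å for N3-C4 at the transition state of the methylthio-bearing carbon at terminal nitrogen path. As for progress, the two forming bonds have made 21% of their change in bond order on average.

Now walk the substituted-nitrogen path to the same kind of point. Its saddle point has 2.61 Å for N5-C4 and 1.95 Å for N3-C9 at the transition state of the methylthio-bearing carbon at substituted nitrogen path. Here too we can ask about progress: the two forming bonds have made 21% of their change in bond order on average.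

Next come the heights of the two barriers, measured from one shared start. What follows is electronic energy at ωB97M-V/def2-TZVP on geometries from B3LYP-D3(BJ)/def2-SVP in the gas phase, with each barrier counted from the separated molecules, wherever nothing else is named. Setting the paths side by side, going from the methylthio-bearing carbon at terminal nitrogen path to the methylthio-bearing carbon at substituted nitrogen path lowers the barrier in electronic energy above the separated molecules at ωB97M-V/def2-TZVP//B3LYP-D3(BJ)/def2-SVP in the gas phase by 2.2 kcal/mol, from 20.5 kcal/mol to 18.3 kcal/mol. For the verdict, the methylthio-bearing carbon at substituted nitrogen path is favoured over the methylthio-bearing carbon at terminal nitrogen path, of the paths computed.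

What sets the two transition states apart? Begin with their place on the path: the transition state is early in both paths. How do the mean shares of bond change compare? The mean share of their change in bond order that the two forming bonds have made at the transition state of the methylthio-bearing carbon at terminal nitrogen path, 21%, and that at the transition state of the methylthio-bearing carbon at substituted nitrogen path, 21%, are about the same.

How evenly are the two bonds being made on each path? The synchronicity at the transition state of the methylthio-bearing carbon at terminal nitrogen path, 0.89, is larger than that at the transition state of the methylthio-bearing carbon at substituted nitrogen path, 0.51. Which bond has come further on the substituted-nitrogen path? In the calculation, at the transition state of the methylthio-bearing carbon at substituted nitrogen path, N3-C9 is further along than N5-C4.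

What about the two products, each counted against the starting molecules? For these, the reaction energy in electronic energy between the separate, relaxed molecules of the two sides at ωB97M-V/def2-TZVP//B3LYP-D3(BJ)/def2-SVP in the gas phase on the methylthio-bearing carbon at substituted nitrogen path, -63.4 kcal/mol, is higher than that on the methylthio-bearing carbon at terminal nitrogen path, -64.7 kcal/mol.

One more comparison of the barriers remains, from the method that supplied the geometries: the barrier in electronic energy above the separated molecules at B3LYP-D3(BJ)/def2-SVP in the gas phase on the methylthio-bearing carbon at substituted nitrogen path, 9.6 kcal/mol, is lower than that on the methylthio-bearing carbon at terminal nitrogen path, 13.8 kcal/mol.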